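In `C[Se:4]c1ccncc1.FC(F)(F)[C:2](=[O:8])[O:1][OH:5]>>C[Se@@:4](c1ccncc1)=[O:5].FC(F)(F)[C:2]([OH:8])=[O:1]`, the bonds to be made are Se4-O5 and H5-O8, and the bonds to be broken are O5-H5 and O5-O1. As drawn, from left to right, this step is an oxidation of a selenide to the selenoxide by a peracid.

What stands on the left? The selenide `C[Se:4]c1ccncc1` has Se4 between a methyl group and a six-membered ring with one nitrogen atom. The ring carbon bonded to Se4 lies para to that nitrogen. The peracid `[O:8]=[C:2]([O:1][OH:5])C(F)(F)F` carries a trifluoromethyl group on C2, and C2 also has a double bond to O8 and a single bond to O1. From O1 the chain runs on to O5 and ends at H5.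

What stands on the right? The selenoxide `C[Se@:4](=[O:5])c1ccncc1` has a double bond from selenium to oxygen, carries no formal charge and is drawn with a defined configuration at Se4. Its partner `O=C(O)C(F)(F)F` is trifluoroacetic acid.

Which atoms change partners? O5 passes from O1 to Se4, and it is the oxygen of the selenoxide. H5 passes from O5 to O8, which makes O8 the hydroxyl oxygen of the acid.

What happens at C2? O1, once the link to O5, is now the doubly bonded oxygen of the acid: O1-C2 rises to a double bond. C2-O8 drops to a single bond. The trifluoromethyl group stands on C2 on both sides.

Electronic energies in the gas phase are used throughout; the geometries come from B3LYP-D3(BJ)/def2-SVP and stay the same at both levels; each reaction energy is taken between the separate, relaxed molecules of the two sides. At B3LYP-D3(BJ)/def2-SVP this step's reaction energy is -26.0 kcal/mol; at ωB97M-V/def2-TZVP it is -31.5 kcal/mol: the reaction energy shifts by -5.5 kcal/mol. For this class (47 counted steps), the median shift is -5.1 kcal/mol, with eight of ten between -6.0 kcal/mol and -3.7 kcal/mol; among those counted, this step lies inside that span. With a further step of this class in hand, the class's rule gives that step's reaction energy at ωB97M-V/def2-TZVP as the one at B3LYP-D3(BJ)/def2-SVP less 5.1 kcal/mol, usually to within 1.4 kcal/mol, that span's farthest reach from its median; the margin tells how well the one level can stand in for the other in this class, not how accurate either is. For this step the rule yields -26.0 kcal/mol less 5.1 kcal/mol, that is -31.1 kcal/mol, against -31.5 kcal/mol at ωB97M-V/def2-TZVP, 0.4 kcal/mol away, inside the margin; if the 5.1 kcal/mol is left out, the gap comes to 5.5 kcal/mol.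

How often such an estimate holds was counted on some computed cases of the class; for further cases it may hold less often.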